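Start with what sits around the reacting atoms in `C=[C:8]([CH:6]=[C:7](C)C)[NH:1]N`. N1 carries one hydrogen and an amino group, and it is bonded to C8. C8 also bears a terminal methylene group and is joined to C6, which has one hydrogen. C6 is doubly bonded to C7, and C7 carries two methyl groups. In the product `C=[C:8]1[CH-:6][C:7](C)(C)[N@@H+:1]1N` the nitrogen is tied to C7, so N1, C8, C6 and C7 make up a ring of four atoms. As drawn, N1 ends with a positive formal charge and C6 with a negative one. The one new bond is N1-C7, which forms. The double bond C7-C6 drops to a single bond. Nothing is cut.

What would one make of this from the drawings alone? The forecaster reasoned that closing a four-membered ring should be costly. It thought the two methyl groups would make C7 a poor partner for the nitrogen. The forecaster judged the nitrogen lone pair to be partly tied up with C8, and it reasoned that nothing in the diene would help to draw charge onto C6. The forecaster argued that separated charges would get no help from surroundings in the gas phase, so the product should lie high above the reactant. The transition state was therefore expected to look like the product and to come late. The forecaster pictured no proton shift or ring opening to come afterwards, so it expected a single continuous stage. From these points the forecaster guessed a barrier for the closure.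

Two conventions are needed for the walk along the path. For the energies, barriers are counted from the minimum at the reactant end of the path; unless something else is named they are given in electronic energy, in the gas phase, at B3LYP-D3(BJ)/def2-SVP. For the bonding, bond orders are Wiberg bond orders in the IAO basis and charges are IAO charges.

The thing to watch at the reactant end is the gap between the nitrogen and the carbon with the two methyl groups. The calculation gives this starting picture: 2% into the stretch of the path in which the bonds change, the electronic energy at B3LYP-D3(BJ)/def2-SVP in the gas phase stands at 39.2 kcal/mol above the minimum at the reactant end of the path; N1-C7 is 2.40 Å long (bond order 0.05).

Where does the top of the path lie? According to the calculation, the transition state comes at 72% of the stretch of the path in which the bonds change. On the position: the blind forecast that the transition state would be late holds: judged by how far the bond changes have come, the transition state is late.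

At that top the calculation gives a barrier of 63.2 kcal/mol in electronic energy above the minimum at the reactant end of the path at B3LYP-D3(BJ)/def2-SVP in the gas phase. A second functional on the same geometry gives a barrier of 62.4 kcal/mol in electronic energy above the minimum at the reactant end of the path at ωB97M-V/def2-TZVP//B3LYP-D3(BJ)/def2-SVP in the gas phase. On the height: the blind forecast of 45.0 kcal/mol for the barrier in electronic energy above the minimum at the reactant end of the path at B3LYP-D3(BJ)/def2-SVP in the gas phase came out 18.2 kcal/mol too low.

Beyond the top, the same nitrogen-carbon contact is again the thing to look at, now near the product end. There, the calculation finds, 96% into the stretch of the path in which the bonds change, the electronic energy at B3LYP-D3(BJ)/def2-SVP in the gas phase stands at 60.2 kcal/mol above the minimum at the reactant end of the path; N1-C7 is 1.66 Å long (bond order 0.79).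

On the shape of the path: the blind forecast that the path would run in one stage holds: the path has a single stage.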